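`[CH2:1]=[N+:7]=[N-:9].CC[C:5]#[C:3]C`

Look at the ring of five atoms in which the bonds change, C1, N7, N9, C3 and C5, and find them in `[CH2:1]=[N+:7]=[N-:9].CC[C:5]#[C:3]C>>CC[C:5]1=[C:3](C)[N:9]=[N:7][CH2:1]1`. As drawn, from left to right, this step is a 1,3-dipolar cycloaddition of a diazo compound to an alkyne. What can you read off the drawing? C1 is the methylene end of the diazo compound, bonded to N7, and N9 is its terminal nitrogen. In the alkyne, C5 carries the ethyl group and C3 carries the methyl group. Two bonds form, C1-C5 and N9-C3, and so the three atoms of the diazo unit and the two alkyne carbons close up. C1-N7 drops to a single bond. C5-C3 drops to a double bond.

Between those two ends lies a saddle point, and you want its barrier. How high is it? From which starting point do you count? Does the number hold still when you change the level of theory, or the medium? And where does the step land?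

Before any number, fix the footing: unless something else is named, an energy here is an electronic energy at ωB97M-V/def2-TZVP on geometries from B3LYP-D3(BJ)/def2-SVP in the gas phase and a barrier is counted from the separated molecules. In the calculation, the step has a barrier of 19.5 kcal/mol at ωB97M-V/def2-TZVP//B3LYP-D3(BJ)/def2-SVP in the gas phase, in electronic energy, above the separated molecules.

What else can you count from? The two partners also form a complex, the minimum at the reactant end of the path. Count from that minimum and the same saddle point carries a barrier of 22.8 kcal/mol at ωB97M-V/def2-TZVP//B3LYP-D3(BJ)/def2-SVP in the gas phase, in electronic energy, above the complex of the two partners. How far apart do the two starting points lie at the level of the geometries? Counted from the complex of the two partners the barrier in electronic energy at B3LYP-D3(BJ)/def2-SVP in the gas phase is 4.4 kcal/mol higher than counted from the separated molecules. Keep basis-set superposition in mind: with a double-zeta basis, partners that sit close use each other's basis functions, so the complex and the saddle point both come out a few kcal/mol too low relative to the separated molecules.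

Now leave every structure where it is and swap only the method. What do you get? Keeping the structures of the saddle point and of the minima on both sides as B3LYP-D3(BJ)/def2-SVP gave them, the barrier in electronic energy above the separated molecules in the gas phase is 16.2 kcal/mol at B3LYP-D3(BJ)/def2-SVP, 18.2 kcal/mol at B3LYP-D3(BJ)/def2-TZVP, 17.2 kcal/mol at PBE0-D3(BJ)/def2-TZVP, 19.3 kcal/mol at ωB97X-D/def2-SVP and 19.5 kcal/mol at ωB97M-V/def2-TZVP. How far does the number move in two of those cases? From B3LYP-D3(BJ)/def2-SVP to B3LYP-D3(BJ)/def2-TZVP//B3LYP-D3(BJ)/def2-SVP the barrier, counted from the separated molecules, rises by 2.0 kcal/mol; both barriers are in electronic energy in the gas phase. Next, from B3LYP-D3(BJ)/def2-SVP to ωB97X-D/def2-SVP//B3LYP-D3(BJ)/def2-SVP the barrier, counted from the separated molecules, rises by 3.1 kcal/mol; both barriers are in electronic energy in the gas phase.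

Last comes the medium: you have two solvents here, each treated in two ways. Take them in turn. To begin, at B3LYP-D3(BJ)/def2-SVP, in electronic energy, a conductor-like polarizable continuum model of acetonitrile in place of the gas phase raises the barrier, counted from the separated molecules, by 1.5 kcal/mol. Next, at B3LYP-D3(BJ)/def2-SVP, in electronic energy, the SMD (solvation model based on density) continuum model of acetonitrile in place of the gas phase moves the barrier, counted from the separated molecules, by 0.8 kcal/mol: the two values count as about the same. Turning to the other solvent, at B3LYP-D3(BJ)/def2-SVP, in electronic energy, a conductor-like polarizable continuum model of toluene in place of the gas phase moves the barrier, counted from the separated molecules, by 0.9 kcal/mol: the two values count as about the same. Finally, at B3LYP-D3(BJ)/def2-SVP, in electronic energy, the SMD (solvation model based on density) continuum model of toluene in place of the gas phase moves the barrier, counted from the separated molecules, by 0.5 kcal/mol: the two values count as about the same.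

So where does the step land? The path ends in the ring `CCC1=C(C)N=NC1`. The step has a reaction energy of -46.9 kcal/mol at B3LYP-D3(BJ)/def2-SVP in the gas phase, in electronic energy, between the minima at the two ends of the path. It also has a reaction energy of -50.7 kcal/mol at ωB97M-V/def2-TZVP//B3LYP-D3(BJ)/def2-SVP in the gas phase, in electronic energy, between the minima at the two ends of the path.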